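Bonds to track in `CC(=O)OC[N+:3]([BH3-:1])=[CH2:6]>>CC(=O)OC[N:3]([BH2:1])[CH3:6]`: H1-C6 forms and B1-H1 breaks. On the left, H1 is one of three hydrogens on boron. On the right, it is one of three hydrogens on C6, which is now a methyl carbon. C6-N3 drops to a single bond. The formal plus on N3 and the formal minus on B1 are gone from the right-hand side. The side chain on N3, a methylene joined to the oxygen of an acetate ester, is drawn the same on both sides.

The step drawn here, read from left to right, is a hydride shift from boron to carbon in the Lewis adduct of a borane and an imine. The step starts from the Lewis adduct of the borane and the imine, and the B-N bond stays; the saddle point and the path are computed here for that adduct alone, in the gas phase.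

The saddle point and the minima on both sides were optimised at B3LYP-D3(BJ)/def2-SVP, and every other level here is a single point on those structures. How high is the barrier to moving H1 over to C6? How far does that number differ from level to level, and what about the reaction energy? Energies are given in electronic energy at B3LYP-D3(BJ)/def2-SVP in the gas phase and a barrier is counted from the reactant at its lowest located minimum, unless something else is named.

For the geometry's own level, the calculation gives a 27.7 kcal/mol barrier in electronic energy above the reactant at its lowest located minimum at B3LYP-D3(BJ)/def2-SVP in the gas phase. Now the single points, one functional after another. One of them yields a 25.9 kcal/mol barrier in electronic energy above the reactant at its lowest located minimum at PBE0-D3(BJ)/def2-TZVP//B3LYP-D3(BJ)/def2-SVP in the gas phase. Another yields a 27.3 kcal/mol barrier in electronic energy above the reactant at its lowest located minimum at ωB97X-D/def2-SVP//B3LYP-D3(BJ)/def2-SVP in the gas phase. The remaining one comes out with a 26.4 kcal/mol barrier in electronic energy above the reactant at its lowest located minimum at ωB97X-D/6-311+G(d,p)//B3LYP-D3(BJ)/def2-SVP in the gas phase.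

And the reaction energy, with H1 settled on C6? The optimised minima have a reaction energy that comes to -32.9 kcal/mol in electronic energy between the reactant and the product, each at its lowest located minimum at B3LYP-D3(BJ)/def2-SVP in the gas phase. The single points on those minima start with a reaction energy that comes to -32.6 kcal/mol in electronic energy between the reactant and the product, each at its lowest located minimum at PBE0-D3(BJ)/def2-TZVP//B3LYP-D3(BJ)/def2-SVP in the gas phase. Next comes a reaction energy that comes to -35.3 kcal/mol in electronic energy between the reactant and the product, each at its lowest located minimum at ωB97X-D/def2-SVP//B3LYP-D3(BJ)/def2-SVP in the gas phase. The final entry is a reaction energy that comes to -35.0 kcal/mol in electronic energy between the reactant and the product, each at its lowest located minimum at ωB97X-D/6-311+G(d,p)//B3LYP-D3(BJ)/def2-SVP in the gas phase.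

Back to the barrier, now as shifts against the geometry's own level, in the same order. Going from B3LYP-D3(BJ)/def2-SVP to PBE0-D3(BJ)/def2-TZVP//B3LYP-D3(BJ)/def2-SVP, in electronic energy in the gas phase, lowers the barrier, counted from the reactant at its lowest located minimum, by 1.8 kcal/mol. Then, going from B3LYP-D3(BJ)/def2-SVP to ωB97X-D/def2-SVP//B3LYP-D3(BJ)/def2-SVP, in electronic energy in the gas phase, moves the barrier, counted from the reactant at its lowest located minimum, by 0.4 kcal/mol: the two values count as about the same. Last, going from B3LYP-D3(BJ)/def2-SVP to ωB97X-D/6-311+G(d,p)//B3LYP-D3(BJ)/def2-SVP, in electronic energy in the gas phase, lowers the barrier, counted from the reactant at its lowest located minimum, by 1.3 kcal/mol.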